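Which groups sit on the reacting atoms of `CC(C)O[C@@H]1C[C@H:9]2[CH:2]=[N:7][C@:6]1(C)[N:1]=[N:8]2>>CC(C)O[C@@H]1C[CH:9]=[CH:2][N:7]=[C:6]1C.[N:8]#[N:1]`? C6 carries a methyl group, and one of its ring neighbours is a carbon bearing an isopropoxy group. C9 carries one hydrogen, and one of its ring neighbours is a methylene group.

As drawn, from left to right, this step is a retro-Diels-Alder loss of dinitrogen from the bridged adduct of an azine and an alkene or allene.

How is the reactant `CC(C)O[C@@H]1C[C@H:9]2[CH:2]=[N:7][C@:6]1(C)[N:1]=[N:8]2` built? C6 and C9 are its bridgeheads, and three bridges of two atoms each run between them. One bridge is N1 and N8, joined by a double bond. Another is C2, with its one hydrogen, and N7, also joined by a double bond. The third is the methylene group and the carbon with the isopropoxy group.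

Which bonds are lost? Two bonds break, C6-N1 and N8-C9, and N1 and N8 become dinitrogen, `N#N`, with a triple bond between them.

What is new in the other product, `C[C:6]1=[N:7][CH:2]=[CH:9]C[C@H]1OC(C)C`? C6-N7 rises to a double bond, C9-C2 rises to a double bond, and C2-N7 drops to a single bond. The bicycle has become one six-membered ring with N7 as its one nitrogen.

Measured from the reactant at its lowest located minimum, the two barriers share one level, B3LYP-D3(BJ)/def2-SVP in the gas phase, which also gave geometries and harmonic frequencies; in this class one molecule passes through the saddle point. To the electronic barrier is added the change in zero-point energy, the energy that a molecule's vibrations keep even at absolute zero. For this step the calculation gives 6.5 kcal/mol in electronic energy and 4.7 kcal/mol with zero-point energy: its correction is -1.8 kcal/mol. The corrections of 562 counted steps of the class have a median of -1.9 kcal/mol; four fifths lie from -2.0 kcal/mol to -1.7 kcal/mol; the step told here lies inside that range. For a further step of the class: its electronic barrier less 1.9 kcal/mol, margin 0.2 kcal/mol: enough in at least four of five counted steps. Checked on this step itself: 4.6 kcal/mol from the rule, 4.7 kcal/mol from the calculation, a distance of 0.1 kcal/mol, inside the margin.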